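The groups on the reacting atoms can be read straight off the drawing: `N#CC[N:3]=[N+:8]=[N-:2].C[C:5]#[C:6]CO>>C[c:5]1[n:3](CC#N)[n:8][n:2][c:6]1CO`. As drawn, from left to right, this step is a 1,3-dipolar cycloaddition of an azide to an alkyne.

The azide is a chain of three nitrogens: N3, N8 and N2. N3 is the inner end. It carries a methylene group, and that methylene carries a cyano group. N8, in the middle, bears the formal plus charge. N2, the outer end, bears the formal minus charge and has no substituent. The alkyne is a short chain with its triple bond between C5 and C6. C5 carries a methyl group. C6 carries a methylene group with a hydroxyl on it, so the two alkyne carbons bear different groups and the two ends of the triple bond are distinct. The hydroxyl group stands one carbon away from C6 and the cyano group one carbon away from N3, and no bond of either group changes as drawn.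

Two bonds form, both between the two molecules: N3-C5 forms and N2-C6 forms. In the drawing, the substituted nitrogen meets the carbon with the methyl group, and the bare outer nitrogen meets the carbon with the hydroxyl-bearing methylene. Three existing bonds change in the same step. C5-C6 is drawn as a triple bond in the alkyne, N3-N8 and N8-N2 are drawn as double bonds in the azide, and the bond order of each of these three goes down. At the saddle point the reacting atoms N3, N8, N2, C6 and C5 form a ring of five atoms.

The product is a triazole, a new five-membered ring with the formal charges gone: N3 now bears the methylene with the cyano group, C5 the methyl group and C6 the methylene with the hydroxyl, while N8 and N2 stand in the ring with no substituent.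

In this class two molecules meet at the saddle point; level, geometries and harmonic frequencies: B3LYP-D3(BJ)/def2-SVP; ideal gases, 298.15 K, 1 atm each; barriers count from the separated molecules. Added here are the changes in zero-point energy and thermal enthalpy and the entropy term, which is minus the temperature times the change in entropy. The barrier goes from 11.8 kcal/mol in electronic energy to 25.6 kcal/mol in free energy: by +13.8 kcal/mol. Two molecules become one unit at the saddle point, so free motion turns into vibration: the entropy term alone comes to +13.4 kcal/mol. In the 132 reactions counted for this class the median correction is +12.4 kcal/mol, four in five from +11.5 kcal/mol to +14.1 kcal/mol; here it lies inside that range. A margin of 1.7 kcal/mol around the electronic barrier plus 12.4 kcal/mol took in at least four in five of these reactions: keep it for a further reaction. This reaction's own sum, 24.2 kcal/mol, misses the computed 25.6 kcal/mol by 1.4 kcal/mol: inside the margin.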